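`C(C[CH3:8])O[CH:6]=[O:5]`

The ring to keep in mind: four reacting atoms at the saddle point, C8, H8, O5 and C6, in the step `C(C[CH3:8])O[CH:6]=[O:5]>>C1C[CH2:8][C@H:6]([OH:5])O1`. The bonds that change in this step: a carbon-carbon bond forms, a hydrogen-oxygen bond forms, a carbon-hydrogen bond breaks and a carbon-oxygen double bond becomes a single bond; the members of its class, steps that start from one molecule, drawn from two public data sets and recomputed here, share this pattern. The class takes in which changing bonds share an atom and leaves out all else in a structure; in size the members go up to 10 non-hydrogen atoms.

The reactant is propyl formate, an ester with one open chain. C6 is the formyl carbon: it is double-bonded to O5, carries one hydrogen and is joined to the ester oxygen. That oxygen carries two methylene carbons in a row, then C8, the terminal methyl carbon, and H8 is one of the three hydrogens on C8. C8 and C6 are the two ends of this chain, with three atoms between them. At the carbon end, C8-H8 breaks and C8-C6 forms. At the oxygen end, O5-H8 forms and C6-O5 drops to a single bond. The product is a cyclic hemiacetal, and what is new in it is a five-membered ring made of C6, C8, the two methylene carbons and the old ester oxygen. C6, drawn as a stereocentre, now bears a hydroxyl group made of O5 and the former H8, and C8 is now a ring methylene.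

In this class one molecule passes through the saddle point; level, geometries and harmonic frequencies: B3LYP-D3(BJ)/def2-SVP, gas phase; both barriers count from the minimum at the reactant end of the path. At absolute zero the vibrations still hold energy, the zero-point energy; its change up to the saddle point corrects the electronic barrier. This step's barrier goes from 88.2 kcal/mol in electronic energy to 84.3 kcal/mol with zero-point energy: by -3.9 kcal/mol. 96 steps counted for the class: a median correction of -3.5 kcal/mol, four in five between -4.5 kcal/mol and -2.6 kcal/mol; this step's correction lies inside that range. With only the electronic barrier of a further step in hand: take off 3.5 kcal/mol, keep 1.0 kcal/mol as margin; at least four of five counted steps lay inside. Tried on this step: 88.2 kcal/mol with 3.5 kcal/mol taken off comes to 84.7 kcal/mol; the calculation gives 84.3 kcal/mol: 0.4 kcal/mol off, inside the margin.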